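The bonds to be made and broken carry their labels in `Clc1ccc([C:3](c2ccc(Cl)cc2)=[O+:5][O-:2])cc1.[OH2:8]>>Clc1ccc([C:3](c2ccc(Cl)cc2)([O:5][OH:2])[OH:8])cc1`: C3-O8 and O2-H8 form, and O8-H8 breaks. The step drawn here, read from left to right, is an addition of the O-H bond of a single water or alcohol molecule across a carbonyl oxide, computed in the gas phase. The left side holds two molecules. The carbonyl oxide has C3 as its central carbon, and two para-chlorophenyl rings, identical as drawn, stand on that carbon. C3 is double-bonded to O5, which bears a formal positive charge, and O5 is singly bonded to the terminal O2, which bears a formal negative charge. The partner is one water molecule, with O8 bonded to H8 and to a second hydrogen atom. The right side holds one molecule, neutral at every atom as drawn, with both formal charges gone. C3-O5 drops to a single bond, and C3 has four neighbours where it had three. O8, with its remaining hydrogen atom, stands on C3 as a hydroxyl group. O5, O2 and H8 make up a hydroperoxy group on the same carbon, H8 being the atom that was bonded to O8 on the left. The two parts of the water molecule end on opposite termini of the three-atom chain of C3, O5 and O2: O8 on C3 and the former H8 on O2. In this class two molecules become one; for both reaction energies the reactant side's energy is taken off the product side's: a difference between the separate, relaxed molecules of the two sides; energies, geometries and harmonic frequencies alike come from B3LYP-D3(BJ)/def2-SVP, gas phase. This step's reaction energy: -40.3 kcal/mol in electronic energy, -36.5 kcal/mol with zero-point energy; the correction is +3.8 kcal/mol. Every vibration keeps some energy even at absolute zero, its zero-point energy; two molecules end as one, so free motion has turned into further vibrations, and the product side holds more zero-point energy. Across all classes, over 22,029 computed steps in which two molecules become one (none larger than 28 non-hydrogen atoms), the median correction is +4.5 kcal/mol, four in five from +3.4 kcal/mol to +5.6 kcal/mol; for a step whose class is not counted, that gives: electronic reaction energy plus 4.5 kcal/mol, margin 1.1 kcal/mol. That margin comes from the classes counted, most of them cycloadditions, and holds less often outside them. Among 95 counted steps of this class the median correction is +3.7 kcal/mol; +2.9 kcal/mol to +4.9 kcal/mol holds four in five; this step lies inside that range. With the class known, add 3.7 kcal/mol to a further step's electronic reaction energy to get the one with zero-point energy, with a margin of 1.2 kcal/mol, that range's farthest reach from its median; neither margin says how accurate a reaction energy is at this level: each measures the spread of the correction. Worked on this step, the rule by the count of molecules gives -35.8 kcal/mol; computed: -36.5 kcal/mol; 0.7 kcal/mol apart, inside the count's margin of 1.1 kcal/mol. The class's rule yields -40.3 kcal/mol plus 3.7 kcal/mol, that is -36.6 kcal/mol, and leaves 0.1 kcal/mol to the computed -36.5 kcal/mol: inside the class's margin of 1.2 kcal/mol; of the two the class's rule lands nearer.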